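Which number is the barrier of this step, when one saddle point can be quoted in several kinds of energy?

Start with the bonds in `C/[CH:3]=[CH:4]/CC#N.Fc1c(F)c(F)c([C:9](=[O:8])[O:5][OH:2])c(F)c1F>>C[C@@H:3]1[C@@H:4](CC#N)[O:2]1.Fc1c(F)c(F)c([C:9]([OH:8])=[O:5])c(F)c1F`: C3-O2, C4-O2 and H2-O8 form, and O2-H2 and O2-O5 break. Oxygen O2 leaves O5 and bonds to both C3 and C4, and its hydrogen H2 passes to O8. On the carbonyl carbon, O5-C9 rises to a double bond and C9-O8 drops to a single bond. C3-C4 drops to a single bond as well. Two molecules enter, `C/C=C/CC#N` and `O=C(OO)c1c(F)c(F)c(F)c(F)c1F`, and two leave: `C[C@H]1O[C@@H]1CC#N`, which carries a three-membered ring, and `O=C(O)c1c(F)c(F)c(F)c(F)c1F`.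

As drawn, from left to right, this step is an epoxidation of an alkene by a peracid (the Prilezhaev reaction).

How high does the saddle point stand above the two separated molecules? How does that height move as we pass from one kind of energy to the next, and which way does each move go? And where does the step end?

We need a convention before any number: the level here is ωB97M-V/def2-TZVP//B3LYP-D3(BJ)/def2-SVP in the gas phase and the kind of energy electronic energy, save where another is named; a barrier is measured from the separated molecules. For the electronic energy, the calculation finds a 20.6 kcal/mol barrier in electronic energy above the separated molecules at ωB97M-V/def2-TZVP//B3LYP-D3(BJ)/def2-SVP in the gas phase. The thermal corrections come next, one at a time. With zero-point energy, the height becomes a 20.4 kcal/mol barrier in electronic energy with zero-point energy above the separated molecules at ωB97M-V/def2-TZVP//B3LYP-D3(BJ)/def2-SVP in the gas phase. Counted as a shift, the barrier, counted from the separated molecules, moves by 0.2 kcal/mol, which counts as about the same, when electronic energy with zero-point energy takes the place of electronic energy at B3LYP-D3(BJ)/def2-SVP in the gas phase. Enthalpy is the next kind of energy, and for it the step has a 20.5 kcal/mol barrier in enthalpy above the separated molecules at ωB97M-V/def2-TZVP//B3LYP-D3(BJ)/def2-SVP in the gas phase.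

Now to the quantity that students usually mean. The free energy of activation is the difference in free energy between the transition state and the separated reactants at a chosen temperature and standard state, the quantity that enters the rate constant in transition-state theory. In the harmonic treatment, the saddle point stands at a 31.4 kcal/mol barrier in free energy (harmonic, 1 atm) above the separated molecules at ωB97M-V/def2-TZVP//B3LYP-D3(BJ)/def2-SVP in the gas phase. Put as a shift, the barrier, counted from the separated molecules, rises by 10.8 kcal/mol when free energy (harmonic, 1 atm) takes the place of electronic energy at B3LYP-D3(BJ)/def2-SVP in the gas phase.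

What does the treatment of the low modes do? Handled after Grimme, they give a 33.6 kcal/mol barrier in free energy (low modes after Grimme, 1 atm) above the separated molecules at ωB97M-V/def2-TZVP//B3LYP-D3(BJ)/def2-SVP in the gas phase. Here, the barrier, counted from the separated molecules, rises by 13.0 kcal/mol when free energy (low modes after Grimme, 1 atm) takes the place of electronic energy at B3LYP-D3(BJ)/def2-SVP in the gas phase.

The standard state remains. Changing it in the harmonic treatment brings the step to a 29.5 kcal/mol barrier in free energy (harmonic, 1 M) above the separated molecules at ωB97M-V/def2-TZVP//B3LYP-D3(BJ)/def2-SVP in the gas phase. With the low modes after Grimme, the same change leads to a 31.7 kcal/mol barrier in free energy (low modes after Grimme, 1 M) above the separated molecules at ωB97M-V/def2-TZVP//B3LYP-D3(BJ)/def2-SVP in the gas phase.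

Where does the path lead once the saddle point is passed? The step has a -59.6 kcal/mol reaction energy in electronic energy between the minima at the two ends of the path at B3LYP-D3(BJ)/def2-SVP in the gas phase. The step shows a -59.5 kcal/mol reaction energy in electronic energy between the minima at the two ends of the path at ωB97M-V/def2-TZVP//B3LYP-D3(BJ)/def2-SVP in the gas phase.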